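Start at the reactant end of the path, with the two molecules as drawn, and read the reaction from left to right: `Fc1ccc([C:3]#[N+:5][S-:9])cc1.CC(C)(C)[C:2]#[CH:8]>>CC(C)(C)[c:2]1[c:3](-c2ccc(F)cc2)[n:5][s:9][cH:8]1`. On the left stands `Fc1ccc([C:3]#[N+:5][S-:9])cc1`. A fluorophenyl ring carries C3, C3 is triple-bonded to N5, and N5 is bonded to S9. N5 bears a positive formal charge and S9 a negative one. Its partner is `[CH:8]#[C:2]C(C)(C)C`. C2 carries the tert-butyl group, C8 carries a hydrogen, and a triple bond joins the two. On the right stands `CC(C)(C)c1csnc1-c1ccc(F)cc1`, with a five-membered ring holding sulfur and nitrogen next to each other.

As drawn, from left to right, this step is a 1,3-dipolar cycloaddition of a nitrile sulfide to an alkyne.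

Now go through what you can read off the drawing. Two bonds form, C3-C2 and S9-C8. C3 keeps its fluorophenyl ring, C2 keeps the tert-butyl group, and C8 keeps its hydrogen. C3-N5 and C2-C8, triple bonds on the left, are bonds of the ring on the right. You have three things to find out: where the transition state lies, how high it is, and whether the two new bonds change together.

For the path, energies are given in electronic energy at B3LYP-D3(BJ)/def2-SVP in the gas phase, unless something else is named, and a barrier is counted from the complex of the two partners. Also, charges are IAO charges and bond orders are Wiberg bond orders in the IAO basis.

Keep your eyes on C3-C2 and S9-C8. 1% into the stretch of the path in which the bonds change, the electronic energy at B3LYP-D3(BJ)/def2-SVP in the gas phase stands at 15.1 kcal/mol above the complex of the two partners; C3-C2 is 2.80 Å long (bond order 0.05), S9-C8 is 2.81 Å long (0.08).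

Where does the transition state lie? The transition state comes at 26% of the stretch of the path in which the bonds change. Judged by how far the bond changes have come, the transition state is early.

How high is that point, then? The climb comes out as a 20.2 kcal/mol barrier in electronic energy above the complex of the two partners at B3LYP-D3(BJ)/def2-SVP in the gas phase. Beside it stands a 22.6 kcal/mol barrier in electronic energy above the complex of the two partners at ωB97M-V/def2-TZVP//B3LYP-D3(BJ)/def2-SVP in the gas phase.

Which of the two new bonds has come further at that point? S9-C8 and C3-C2 are about equally far along at the transition state.

And over the stretch as a whole, do they change together or one after the other? Along the path S9-C8 and C3-C2 change together. Take each bond in turn. S9-C8 is half changed at 47% of the stretch of the path in which the bonds change, and C3-C2 is half changed at 51% of that stretch.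

At the middle of the stretch, how do C3-C2 and S9-C8 stand? 50% into the stretch of the path in which the bonds change, the electronic energy at B3LYP-D3(BJ)/def2-SVP in the gas phase stands at 9.4 kcal/mol above the complex of the two partners; C3-C2 is 2.11 Å long (bond order 0.60), S9-C8 is 2.34 Å long (0.65).

Now take C3-C2 and S9-C8 once more. 98% into that stretch the energy stands at -50.7 kcal/mol; C3-C2 is 1.53 Å long (bond order 1.15), S9-C8 is 1.84 Å long (1.13). Note that the point at 98% of that stretch is not the path's end: its energy stands 15.1 kcal/mol above the minimum at the product end of the path. The calculation gives a reaction energy in electronic energy between the minima at the two ends of the path at B3LYP-D3(BJ)/def2-SVP in the gas phase that comes to -65.8 kcal/mol. On the same geometries the more reliable ωB97M-V/def2-TZVP gives this step a reaction energy of -74.7 kcal/mol.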